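What is actually on the page? The starting structure is `CCC[C:2]1=[CH:3][CH:6]=[CH:1][C@@H:5]1[B:9](C)C`. Its ring holds five carbon atoms. C5 is the one ring carbon with four single bonds, and it carries a hydrogen and B9, a boron atom with two methyl groups. Two ring carbons are bonded to C5. C2 carries the propyl group, and C1 carries only a hydrogen. Between them lie C3 and C6, each with a hydrogen, and the double bonds are C2-C3 and C6-C1.

Where can the boron go? A shift to a neighbouring ring carbon leaves two candidates, and each has to be written out before anything is claimed about it. One candidate is the shift onto the substituted carbon, `CCC[C:2]1=[CH:3][CH:6]=[CH:1][C@@H:5]1[B:9](C)C>>CCC[C@@:2]1([B:9](C)C)[CH:3]=[CH:6][CH:1]=[CH:5]1`. Here B9-C2 forms and B9-C5 breaks. C5-C1 and C3-C6 rise to double bonds, while C2-C3 and C6-C1 drop to single bonds. C2 ends up holding both the propyl group and the boron. The other candidate is the shift away from the group, `CCC[C:2]1=[CH:3][CH:6]=[CH:1][C@@H:5]1[B:9](C)C>>CCC[C:2]1=[CH:5][C@@H:1]([B:9](C)C)[CH:6]=[CH:3]1`. Here B9-C1 forms and B9-C5 breaks. C5-C2 and C6-C3 rise to double bonds, while C1-C6 and C3-C2 drop to single bonds. C2 keeps its propyl group on a double bond.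

What could be said before any calculation? The forecaster reasoned that the propyl group could ease a slight positive character on C2. The forecaster argued that this help would be small against the price of bringing boron and its two methyl groups over a carbon already bearing a propyl chain. The forecaster reasoned that the product with both groups on C2 would be less stable and that part of this penalty would be felt at the transition state. The forecaster judged that the penalties would outweigh the donor help but not dwarf it. The forecaster expected that the shift away from the group would have the lower barrier and that the gap would be moderate.

What follows is electronic energy at ωB97M-V/def2-TZVP on geometries from B3LYP-D3(BJ)/def2-SVP in the gas phase wherever nothing else is named, with each barrier counted from the reactant at its lowest located minimum. On the order of the barriers, the blind forecast that the shift away from the group path would have the lower barrier holds: the barrier in electronic energy above the reactant at its lowest located minimum at ωB97M-V/def2-TZVP//B3LYP-D3(BJ)/def2-SVP in the gas phase on the shift away from the group path, 3.1 kcal/mol, is lower than that on the shift onto the substituted carbon path, 6.6 kcal/mol. The blind forecast of 2.0 kcal/mol for the gap by which the shift away from the group path would lie below the other, both barriers taken in electronic energy above the reactant at its lowest located minimum at ωB97M-V/def2-TZVP//B3LYP-D3(BJ)/def2-SVP in the gas phase, came out 1.5 kcal/mol too small, which counts as a hit.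

What does the fork come to in the calculation? The shift away from the group path is favoured over the shift onto the substituted carbon path, of the paths computed, and the barrier in electronic energy above the reactant at its lowest located minimum at ωB97M-V/def2-TZVP//B3LYP-D3(BJ)/def2-SVP in the gas phase of the shift onto the substituted carbon path lies 3.5 kcal/mol above that of the shift away from the group path. What of the end points of each shift? The reaction energy in electronic energy between the separate, relaxed molecules of the two sides at ωB97M-V/def2-TZVP//B3LYP-D3(BJ)/def2-SVP in the gas phase on the shift away from the group path, -0.1 kcal/mol, is lower than that on the shift onto the substituted carbon path, 3.6 kcal/mol.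

What sets the two transition states apart? Charges are IAO charges and bond orders are Wiberg bond orders in the IAO basis, at B3LYP-D3(BJ)/def2-SVP. Take the bonds that form and break, B9-C2 and B9-C5 on one path, B9-C1 and B9-C5 on the other: the mean share of their change in bond order that the two forming and breaking bonds have made at the transition state of the shift onto the substituted carbon path, 56%, is larger than that at the transition state of the shift away from the group path, 48%. Where on the path does each saddle point stand? The transition state is central in both paths. Do the migrating boron and the carbon it leaves tell the paths apart? The two paths are about the same in the charge on B9, the charge on C5 and the synchronicity, all at the transition state. That leaves the carbon that receives the boron. The calculation shows a charge of -0.04 e on C2 at the transition state of the shift onto the substituted carbon path, beside a charge of -0.20 e on C1 at the transition state of the shift away from the group path.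

One check remains on the barriers themselves: the barrier in electronic energy above the reactant at its lowest located minimum at B3LYP-D3(BJ)/def2-SVP in the gas phase on the shift onto the substituted carbon path, 7.4 kcal/mol, is higher than that on the shift away from the group path, 3.6 kcal/mol.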